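A: The step is `CCOC(=O)/[C:8](=[C:4](\C)[CH-:3][N+:9](C)=[CH2:1])[CH3:7]>>CCOC(=O)[C:8](/[C:4](C)=[CH:3]\[N:9](C)[CH3:1])=[CH2:7]`. H7-C7 has to break and H7-C1 has to form, so H7 passes from the methyl carbon C7 to the methylene carbon C1.

B: What lies between those two carbons?

A: The chain C8, C4, C3, N9. C8 holds the ester group, and C4 and N9 each hold a methyl group.

B: And the rest of the drawing?

A: C7-C8 rises to a double bond, and C4-C3 rises to a double bond. C8-C4 drops to a single bond, and N9-C1 drops to a single bond. C3 carries the negative formal charge and N9 the positive one in the reactant; the product carries neither.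

A: The step drawn here, read from left to right, is a [1,6] shift of hydrogen from a methyl group, cis to the dipole on the far carbon of the vinyl group, to the methylene end of a vinyl azomethine ylide, giving an N-methyl-1-aminodiene.

B: Then the open questions. How high is the saddle point, how many numbers go by the name of barrier, and where does the step end?

A: Fix the terms for the energies: unless the sentence names something else, read every energy as electronic energy at ωB97M-V/def2-TZVP on geometries from B3LYP-D3(BJ)/def2-SVP in the gas phase and every barrier as measured from the minimum at the reactant end of the path.

B: How high, then?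

A: The calculation gives a 6.7 kcal/mol barrier at ωB97M-V/def2-TZVP//B3LYP-D3(BJ)/def2-SVP in the gas phase, in electronic energy, above the minimum at the reactant end of the path.

B: The same structures at other levels?

A: Side by side, one set of structures, the saddle point and the minima on both sides as optimised at B3LYP-D3(BJ)/def2-SVP, gives a barrier in electronic energy above the minimum at the reactant end of the path in the gas phase of 4.1 kcal/mol at B3LYP-D3(BJ)/def2-SVP, 6.1 kcal/mol at B3LYP-D3(BJ)/def2-TZVP, 6.2 kcal/mol at M06-2X/6-311+G(d,p) and 6.7 kcal/mol at ωB97M-V/def2-TZVP.

B: And each shift against the level of the geometries?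

A: Take them in turn. With B3LYP-D3(BJ)/def2-SVP as the reference, B3LYP-D3(BJ)/def2-TZVP//B3LYP-D3(BJ)/def2-SVP gives a barrier, counted from the minimum at the reactant end of the path, that is 2.0 kcal/mol higher, in electronic energy in the gas phase.

B: And the other?

A: With B3LYP-D3(BJ)/def2-SVP as the reference, M06-2X/6-311+G(d,p)//B3LYP-D3(BJ)/def2-SVP gives a barrier, counted from the minimum at the reactant end of the path, that is 2.1 kcal/mol higher, in electronic energy in the gas phase.

B: Where does the step lead?

A: The step has a reaction energy of -21.7 kcal/mol at ωB97M-V/def2-TZVP//B3LYP-D3(BJ)/def2-SVP in the gas phase, in electronic energy, between the minima at the two ends of the path. The path shows a reaction energy of -17.1 kcal/mol at B3LYP-D3(BJ)/def2-SVP in the gas phase, in electronic energy, between the minima at the two ends of the path.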